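`[H]/N=[CH:1]\[CH:7]=[C:8](\N)[O:4]C`

The bonds that change here lie in a ring of four atoms: C1, C7, C8 and O4. In the reactant `[H]/N=[CH:1]\[CH:7]=[C:8](\N)[O:4]C`, C1 is the imine carbon, bonded to C7; C7 is doubly bonded to C8; and C8 bears both an amino group and the methoxy oxygen O4. The products are `[H]/N=[CH:1]\[O:4]C` and `N[C:8]#[CH:7]`. Setting the drawn structures side by side, the methoxy group sits on C8 in the reactant and on C1 in the product. Three bonds are therefore involved as drawn: C1-O4 forms, C7-C1 breaks and C8-O4 breaks. What remains of C7 and C8 is an alkyne carrying the amino group.

The drawings leave several things open. How long are the three bonds at the saddle point? Which of them has changed by the greatest share? Where does the saddle point stand between the two sides?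

On the geometry, the calculation gives C1-O4 at 1.67 Å and C7-C1 at 1.58 Å and C8-O4 at 2.21 Å at the transition state. A word on definitions is needed for the next question: charges are IAO charges and bond orders are Wiberg bond orders in the IAO basis, at B3LYP-D3(BJ)/def2-SVP on the data set's geometries. By that measure of the two breaking bonds, the bond order of C8-O4 at the transition state, 0.17, is smaller than that of C7-C1, 0.82. Expressed as shares, C8-O4 stands at 83% of its change in bond order at the transition state, and C7-C1 stands at 23% of its change in bond order. The forming bond is placed between these two values: C1-O4 stands at 55% of its change in bond order. The comparison of the two bonds to oxygen is then direct: at the transition state, C1-O4 is less advanced than C8-O4. The remaining ring bond, drawn double in the reactant and triple in the product, is given by the calculation as a bond order of 1.98 for C8-C7 at the transition state.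

With the bond from C8 to oxygen so described, one may ask where the charge sits in the ring. The calculation assigns a charge of -0.51 e on O4 and a charge of 0.21 e on C8.

As to the position of the saddle point, the three forming and breaking bonds have made 54% of their change in bond order on average, and the saddle point is central.

Only now do the energies enter, and their convention must be fixed: barriers are counted from the reactant as the data set optimised it on its own; unless something else is named they are given in electronic energy, in the gas phase, at B3LYP-D3/TZVP. The energies are the RGD1 data set's own, at B3LYP-D3/TZVP; the set assigned the saddle point to this reaction with a trained classifier and reports no path followed from it at a DFT level; bond orders and charges are ours, at B3LYP-D3(BJ)/def2-SVP on the data set's geometries. What is shown, then, is a set of stationary points with that stated provenance. For the fragmentation the calculation gives an 85.3 kcal/mol barrier in electronic energy at B3LYP-D3/TZVP in the gas phase (above the reactant as the data set optimised it on its own). How do the two sides compare? The calculation gives a reaction energy of 40.0 kcal/mol in electronic energy at B3LYP-D3/TZVP in the gas phase (between the molecules of the two sides, each as the data set optimised it on its own). For the back reaction, in which the two products combine, it gives a reverse barrier of 45.3 kcal/mol in electronic energy at B3LYP-D3/TZVP in the gas phase (above the separate products, each as the data set optimised it on its own).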